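`CC(C)/[CH:5]=[S+:2]/[O-:7].c1coc([CH:4]=[CH2:1])c1>>CC(C)[C@@H:5]1[S:2][O:7][C@H:4](c2ccco2)[CH2:1]1`

`CC(C)/[CH:5]=[S+:2]/[O-:7].C1CC1[CH:4]=[CH2:1]>>CC(C)[C@@H:5]1[S:2][O:7][C@H:4](C2CC2)[CH2:1]1`

Read from left to right, both reactions drawn here are of one class: each is a 1,3-dipolar cycloaddition of a sulfine (a thiocarbonyl oxide) to an alkene.

Same in the 2-furyl member and the cyclopropyl member: the sulfine, with an isopropyl group and one hydrogen on C5, C5 double-bonded to a positively charged S2, and S2 carrying a negatively charged O7. The partner in each is a monosubstituted alkene, with C1 as its bare methylene end and C4 as the carbon carrying one hydrogen and the substituent. Two bonds form, C5-C1 and O7-C4, so the carbon end of the sulfine joins the methylene end and its oxygen end joins the substituted carbon. No bond breaks outright. C5-S2 drops to a single bond, and C1-C4 drops to a single bond.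

The one change is the group on C4, bonded directly to an atom that gains a bond in the reaction. In the 2-furyl member it is a furan ring, attached through the carbon next to the ring oxygen; in the cyclopropyl member it is a three-membered carbon ring.

Each product is a saturated five-membered ring with sulfur bonded to oxygen and no formal charges. Going round it: S2, O7, C4, C1, C5, then back to S2. The isopropyl group stays on C5, and C4 carries the group of its member.

The energies in both media rest on the geometries optimised in the gas phase; for either member a barrier is the height above the separated molecules; gaps of 1.0 kcal/mol or less are left uncalled; every barrier below is an electronic energy at B3LYP-D3(BJ)/def2-SVP. The members are compared by their endo transition states, and the exo ones are left out.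

In the gas phase, the 2-furyl member has a barrier of 3.0 kcal/mol and the cyclopropyl member one of 8.1 kcal/mol: the 2-furyl member has the lower one, by 5.1 kcal/mol.

The barriers in a conductor-like polarizable continuum model of toluene are 2.9 kcal/mol for the 2-furyl member and 9.2 kcal/mol for the cyclopropyl member: the 2-furyl member has the lower one, by 6.3 kcal/mol.

Going from the gas phase to the conductor-like model of toluene, the barrier of the 2-furyl member moves by -0.1 kcal/mol, that of the cyclopropyl member by +1.1 kcal/mol; the gap between the two, counted as the cyclopropyl member's barrier less the 2-furyl member's, changes from +5.1 kcal/mol to +6.3 kcal/mol, by 1.2 kcal/mol.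

Among 436 counted pairs that 356 reactions of the class form, a barrier's move has a median size of 1.2 kcal/mol, a gap's move one of 0.3 kcal/mol, and eight of ten gaps move by no more than 0.6 kcal/mol; where the gap is called in the gas phase, in 297 pairs, the order holds in the conductor-like model of toluene in 272, turns in none and is too close to call in 25; this pair is one of those counted.

For a further pair of this class, the estimate of the gap in the conductor-like model of toluene is the gap in the gas phase, to within 0.6 kcal/mol in eight cases of ten; a single barrier is another matter: its median move, 1.2 kcal/mol, is at least twice the gap's, 0.3 kcal/mol; what is counted is how the change of medium carries through a pair, not the error of the continuum model.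

For this pair the gap's move is 1.2 kcal/mol: beyond the 0.6 kcal/mol of eight in ten; the order of the two holds, with the 2-furyl member the lower in the gas phase as in the conductor-like model of toluene.

How often such an estimate holds was counted on some computed cases of the class; for further cases it may hold less often.

A basis as small as def2-SVP describes oxidised sulfur poorly. Outside that comparison, on the same geometries, the more reliable ωB97M-V/def2-TZVP gives gas-phase barriers of 13.9 kcal/mol for the 2-furyl member and 20.1 kcal/mol for the cyclopropyl member.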